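How high is the barrier when the propylamine attacks this chlorine-bearing ring carbon, and how long are the two changing bonds at the saddle point?

Let us take it patiently, beginning with what the forecaster could see: the structures, the two bonds that change, and the question. It could see no calculated number at all.

The reaction as drawn is `c1(Cl)cc2c(n[c:1]([Cl:3])n2COCCO)cc1Cl.C(C)C[NH2:8]>>c12c(cc(Cl)c(Cl)c1)n([c:1](n2)[NH2+:8]CCC)COCCO.[Cl-:3]`.

As drawn, the step is an attack of a neutral amine at a chlorine-bearing heteroaryl carbon.

Read the drawing first. C1 is bonded to both ring nitrogens and to Cl3, one of those nitrogens carries a side chain that ends in a hydroxyl group, and N8 is the amine nitrogen of the propylamine. C1-N8 forms and C1-Cl3 breaks. Both reactants are neutral. In the products N8 bears a positive formal charge, and Cl3 stands alone as chloride.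

Now the reasoning from those structures. The forecaster reasoned that no base would be there to take a proton from the nitrogen. It argued that nothing around the molecules would stabilise the developing charges. The step would then have to separate a positive centre on nitrogen from a negative charge. The forecaster thought the ring nitrogen without the side chain would be the main activator. The two chlorines on the benzene ring were expected to help by withdrawing electron density. The nitrogen with the side chain should donate into C1 and reduce its electrophilicity. The forecaster concluded that the cost of separating charge would set the barrier.

For the lengths, the forecaster reasoned that the nitrogen would have to be close to C1 before the ring could push chloride out. It expected C1-Cl3 to be clearly stretched, since chloride would carry away much of the negative charge.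

Now to the numbers.

The neural network potential OrbMol v2 yielded both geometries and energies.

The scale is gas-phase free energy (low modes treated after Grimme, 298 K, 1 atm), from the complex of both partners, except where stated.

The step as drawn has a reaction energy of -10.8 kcal/mol from the first minimum to the last, where the products remain together as an ion pair.

For the transition state the computation shows a barrier that comes to 25.0 kcal/mol. The barrier belongs to a single starting conformer.

The blind forecast of 37.0 kcal/mol for the barrier lies 12.0 kcal/mol over the calculated value.

Next come the bonds. Bond orders (Wiberg) and charges stem from GFN2-xTB.

For the new bond, the optimised structures have C1-N8 at 1.44 Å in the path's last minimum and a C1-N8 distance of 1.71 Å at the saddle.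

The forecast of 1.65 Å for C1-N8 is 0.06 Å shorter than the calculated value.

Two bond orders describe the saddle point: a C1-N8 bond order of 0.60 and a C1-Cl3 bond order of 0.80.

That leaves the bond to chlorine, where the computed geometries show C1-Cl3 of length 1.71 Å at the start of the path and a C1-Cl3 distance of 1.87 Å at the saddle.

The guess of 2.25 Å for C1-Cl3 is 0.38 Å longer than the calculated value. The potential was trained to match ωB97M-V in def2-TZVPD. A correction fitted to DFT on related steps lowered the energy of the saddle point by three tenths of a kcal/mol.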